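I start with what the forecaster could see. It had the two drawn structures, the list of bonds that change, the method and the medium. It had no energy, no length and no bond order from any calculation. I put myself in the same seat and read the reactant, `C[C:7]1(C)NC(=O)[CH:5]([CH3:2])[C:4]1=O`. It is a five-membered ring. In it sit a nitrogen, an amide carbonyl carbon, C5, the ketone carbon C4 and C7. C5 carries H5 and the methyl carbon C2. C7 carries two methyl groups. The products are `C[C:7]1(C)NC(=O)[C:5]1=[C:4]=O` and methane, `[CH4:2]`.

Now the bookkeeping. C5-C2 breaks. C5-H5 breaks. C2-H5 forms, and that gives methane. In the ring, C7-C4 breaks. C7-C5 forms. The ring of the product is therefore four-membered, and C4 ends up outside it as the carbon of a ketene on C5. I commit to that reading and move on.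

What did the forecaster make of this? The forecaster reasoned that pushing out methane while a hydrogen shifts onto the leaving methyl carbon is costly in itself, since it thought neither partial bond would be developed at the saddle point. It reasoned that the hydrogen would have to bridge two carbons. The forecaster judged the cost to be compounded by a product with a four-membered lactam and a ketene, both of which it thought to be rich in energy. It thought the acyl groups on C5 could give some carbanion-like support as the hydrogen and the methyl depart. It reasoned that this support could not offset the loss of a strong ring bond between two carbons. The barrier was therefore expected to be very high.

The forecaster argued that strong breaking bonds and energy-rich products should make the saddle point look like the product. The methyl carbon should then stand away from C5. The new bond to H5 should already be fairly short, with H5 expected to be on its way to C2.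

Now I go to the calculation, geometry before anything else. I ask about the leaving methyl. In the reactant I find C5-C2 measuring 1.52 Å at the reactant end of the path. The optimised saddle point has C5-C2 measuring 2.59 Å at the transition state. On this distance, the forecast of 2.15 Å for C5-C2 came out 0.44 Å too short.

Next the hydrogen. It starts with C5-H5 measuring 1.11 Å at the reactant end of the path. At the saddle point I read C5-H5 measuring 1.62 Å at the transition state and C2-H5 measuring 1.14 Å. Methane itself ends with C2-H5 measuring 1.10 Å at the product end of the path. The blind forecast of 1.40 Å for C2-H5 at the transition state came out 0.26 Å too long.

Then the ring. What do its two bonds look like at the same point? The structure shows C7-C4 measuring 1.81 Å and C7-C5 measuring 2.17 Å. Set beside the methyl departure, C7-C4 at the transition state, 1.81 Å, is shorter than C5-C2, 2.59 Å.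

Lengths are one measure. I want the bond orders as well, and a convention comes with them: by bond order is meant the Wiberg bond order in the IAO basis, by charge the IAO charge, at B3LYP-D3(BJ)/def2-SVP. For the methane part, C5-C2 stands at 89% of its change in bond order at the transition state, and C2-H5 stands at 81% of its change in bond order. For the hydrogen's two bonds, C5-H5 and C2-H5 are about equally far along at the transition state. For the ring part, C7-C4 stands at 43% of its change in bond order at the transition state, and C7-C5 stands at 28% of its change in bond order. As for the sequence, along the path C5-C2 changes before C7-C4, and along the path C7-C5 lags behind C2-H5. Still, the path runs in one stage. I also note a synchronicity of 0.78 at the transition state. Over all the bonds, on average the several forming and breaking bonds stand at 64% of their change in bond order at the transition state. Where that places the saddle point on the path: the blind forecast that the transition state would be late holds: the transition state is late.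

Only the energy is left. One convention comes with it: barriers are counted from the minimum at the reactant end of the path; unless something else is named they are given in electronic energy, in the gas phase, at ωB97M-V/def2-TZVP//B3LYP-D3(BJ)/def2-SVP. From end to end, the step comes with a 44.6 kcal/mol reaction energy in electronic energy between the minima at the two ends of the path at ωB97M-V/def2-TZVP//B3LYP-D3(BJ)/def2-SVP in the gas phase. The climb to the saddle point comes out as a 99.1 kcal/mol barrier in electronic energy above the minimum at the reactant end of the path at ωB97M-V/def2-TZVP//B3LYP-D3(BJ)/def2-SVP in the gas phase. For that height, the blind forecast of 90.0 kcal/mol for the barrier in electronic energy above the minimum at the reactant end of the path at ωB97M-V/def2-TZVP//B3LYP-D3(BJ)/def2-SVP in the gas phase came out 9.1 kcal/mol too low.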